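`[CH:6]#[N+:3][O-:1].CC(C)(C)[C:8](c1ncco1)=[S:7]`

Student: How high is the barrier of this step, and how far does the number differ from one level of theory to another?

Tutor: Begin with the ring of reacting atoms at the saddle point, five atoms in all: O1, N3, C6, S7 and C8. The reaction as drawn is `[CH:6]#[N+:3][O-:1].CC(C)(C)[C:8](c1ncco1)=[S:7]>>CC(C)(C)[C@:8]1(c2ncco2)[O:1][N:3]=[CH:6][S:7]1`. As drawn, from left to right, this step is a 1,3-dipolar cycloaddition of a nitrile oxide to a thiocarbonyl group.

Read the two molecules from their structures, one at a time. In `[CH:6]#[N+:3][O-:1]` the carbon C6 carries a hydrogen and is bonded to N3, which bears the positive formal charge, and N3 is bonded to O1, which bears the negative one. In `CC(C)(C)[C:8](=[S:7])c1ncco1` the carbon C8 is doubly bonded to S7 and also bears a tert-butyl group and a five-membered ring holding one nitrogen and one oxygen. Two bonds form, C6-S7 and O1-C8. Follow them around and you can trace the new ring of the product: it runs from C8 through O1, N3, C6 and S7 and back to C8. In that product S7-C8 drops to a single bond, C6 keeps its hydrogen, and C6-N3, drawn as a triple bond in the reactant, stands as a double bond.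

The saddle point and the minima on both sides were optimised at B3LYP-D3(BJ)/def2-SVP, and every other level here is a single point on those structures. Three questions are open. How high is the barrier at the geometry's own level? What do the other levels give for this saddle point? How far does each of them lie from the geometry's own level?

Energies are given in electronic energy at B3LYP-D3(BJ)/def2-SVP in the gas phase, unless something else is named, and a barrier is counted from the separated molecules. For the step as drawn, the calculation finds a barrier of 0.7 kcal/mol in electronic energy above the separated molecules at B3LYP-D3(BJ)/def2-SVP in the gas phase. The complex offers a second starting point, and from it comes a barrier of 7.6 kcal/mol in electronic energy above the complex of the two partners at B3LYP-D3(BJ)/def2-SVP in the gas phase. Counted from the complex of the two partners the barrier in electronic energy at B3LYP-D3(BJ)/def2-SVP in the gas phase is 6.9 kcal/mol higher than counted from the separated molecules. Keep basis-set superposition in mind: with a double-zeta basis, partners that sit close use each other's basis functions, so the complex and the saddle point both come out a few kcal/mol too low relative to the separated molecules.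

On to the second question. One single point brings a barrier of 5.6 kcal/mol in electronic energy above the separated molecules at M06-2X/6-311+G(d,p)//B3LYP-D3(BJ)/def2-SVP in the gas phase. The other brings a barrier of 3.0 kcal/mol in electronic energy above the separated molecules at PBE0-D3(BJ)/def2-TZVP//B3LYP-D3(BJ)/def2-SVP in the gas phase.

What about the whole step, from the starting molecules to the product? The geometry's own level yields a reaction energy in electronic energy between the separate, relaxed molecules of the two sides at B3LYP-D3(BJ)/def2-SVP in the gas phase that comes to -37.7 kcal/mol. The next level yields a reaction energy in electronic energy between the separate, relaxed molecules of the two sides at M06-2X/6-311+G(d,p)//B3LYP-D3(BJ)/def2-SVP in the gas phase that comes to -43.9 kcal/mol. The last one yields a reaction energy in electronic energy between the separate, relaxed molecules of the two sides at PBE0-D3(BJ)/def2-TZVP//B3LYP-D3(BJ)/def2-SVP in the gas phase that comes to -42.2 kcal/mol.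

That leaves the third question, asked of the barrier alone and in the order of levels used so far. Going from B3LYP-D3(BJ)/def2-SVP to M06-2X/6-311+G(d,p)//B3LYP-D3(BJ)/def2-SVP, in electronic energy in the gas phase, raises the barrier, counted from the separated molecules, by 4.9 kcal/mol. Going from B3LYP-D3(BJ)/def2-SVP to PBE0-D3(BJ)/def2-TZVP//B3LYP-D3(BJ)/def2-SVP, in electronic energy in the gas phase, raises the barrier, counted from the separated molecules, by 2.3 kcal/mol.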